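What could anyone know before a calculation? The forecaster saw the structures, the bonds that change, the level and the medium. It saw no energy, no length and no bond order. The step as drawn is `C[B:8](C)[C@H:9]1[CH:5]=[CH:6][C:4](C(F)F)=[CH:7]1>>C[B:8](C)[C@@H:5]1[CH:9]=[CH:7][C:4](C(F)F)=[CH:6]1`.

The step drawn here, read from left to right, is a [1,5]-sigmatropic shift of a boryl group around a cyclopentadiene ring.

The two sides of this step are mirror images of one molecule, which a drawing without stereo marks does not show: the step is degenerate.

What can be read from the drawing alone? On the left, boron carries two methyl groups and sits on C9 of a five-membered ring, and C4 carries the difluoromethyl group. B8-C5 forms and B8-C9 breaks. In the ring, C5-C6 drops to a single bond, C4-C7 drops to a single bond, C9-C7 rises to a double bond and C6-C4 rises to a double bond. The drawing tells us which atoms are joined, and it stops there. Heights and distances have to come from somewhere else.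

The forecaster reasoned that the empty p orbital on boron could accept electron density from the diene during the passage from C9 to C5. Boron should then bridge the two carbons more or less evenly, with both partial bonds stretched beyond a normal single bond. The forecaster thought the two methyl groups would lessen the Lewis acidity of boron and raise the barrier a little. The difluoromethyl group on C4 should pull density out of the diene and leave the ring a poorer donor to the bridging boron. The forecaster concluded that this group would also push the barrier up. The forecaster inferred a central transition state, with the breaking bond B8-C9 marginally shorter than the forming bond B8-C5. The forecaster also guessed a value for each length and for the barrier.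

What must be known, then? The starting distance comes before anything else. The reactant minimum has B8-C9 measuring 1.62 Å at the reactant end of the path. Its counterpart is B8-C5 measuring 1.62 Å at the product end of the path.

And at the saddle point, how long is the forming bond? The optimised structure has B8-C5 measuring 1.80 Å at the transition state. The forecast of 1.97 Å for B8-C5 is 0.17 Å longer than the calculated value.

The same question goes to the bond that is breaking. This structure has B8-C9 measuring 1.80 Å. The forecast of 1.92 Å for B8-C9 is 0.12 Å longer than the calculated value and counts as a hit.

Distances alone leave open how far each bond has come, and a second measure is needed for that. Bond orders are Wiberg bond orders in the IAO basis and charges are IAO charges, at B3LYP-D3(BJ)/def2-SVP. The saddle point carries a bond order of 0.51 for B8-C5 at the transition state and a bond order of 0.52 for B8-C9. B8-C5 stands at 53% of its change in bond order. B8-C9 stands at 46% of its change in bond order. On average the two forming and breaking bonds stand at 50% of their change in bond order. The blind forecast that the transition state would be central holds: the saddle point is central.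

What of the ring? The same structure carries a bond order of 1.30 for C9-C7 at the transition state and a bond order of 1.41 for C6-C4. Beside them stand a bond order of 1.31 for C5-C6 and a bond order of 1.41 for C4-C7.

Which motion carries the atoms across? The calculation finds a single imaginary frequency of 278i cm-1. Of the stretching of the two forming and breaking bonds in the imaginary mode, B8-C5 makes up 51%. Of the stretching of the two forming and breaking bonds in the imaginary mode, B8-C9 makes up 49%.

The height of the pass remains, and any figure for it needs a convention. Energies are given in electronic energy with zero-point energy at M06-2X/def2-TZVP//B3LYP-D3(BJ)/def2-SVP in the gas phase, unless something else is named, and a barrier is counted from the minimum at the reactant end of the path. Does the surrounding medium move it? Going from the gas phase to the SMD (solvation model based on density) continuum model of toluene at B3LYP-D3(BJ)/def2-SVP, in electronic energy, moves the barrier, counted from the reactant at its lowest located minimum, by 0.1 kcal/mol, which counts as about the same. Going from the gas phase to the SMD (solvation model based on density) continuum model of acetonitrile at B3LYP-D3(BJ)/def2-SVP, in electronic energy, moves the barrier, counted from the reactant at its lowest located minimum, by 0.1 kcal/mol, which counts as about the same.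

How firm is the figure across methods? Keeping the structures of the saddle point and of the minima on both sides as B3LYP-D3(BJ)/def2-SVP gave them, the barrier in electronic energy with zero-point energy above the minimum at the reactant end of the path in the gas phase is 3.7 kcal/mol at B3LYP-D3(BJ)/def2-SVP, 3.8 kcal/mol at B3LYP-D3(BJ)/6-31G(d), 2.8 kcal/mol at M06-2X/6-311+G(d,p), 4.1 kcal/mol at ωB97X-D/def2-TZVP and 2.6 kcal/mol at M06-2X/def2-TZVP. The blind forecast of 15.0 kcal/mol for the barrier in electronic energy with zero-point energy above the minimum at the reactant end of the path at M06-2X/def2-TZVP//B3LYP-D3(BJ)/def2-SVP in the gas phase lies 12.4 kcal/mol over the calculated value.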